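Note to self, groups at the reacting atoms, straight from the drawing: `C[N:7]([NH2:9])[CH2:6][CH:5]=O>>C[N:7]=[CH2:6].O=[CH:5][NH2:9]`. Its class: steps of two public data sets, computed anew, in which bonds between the same elements form, break and change their order in the same pattern.

The reactant `C[N:7]([NH2:9])[CH2:6][CH:5]=O` is a hydrazine with an aldehyde at the end of its carbon chain. N7 carries three groups: a methyl group, the amino nitrogen N9 and the methylene carbon C6. N9 has two hydrogens, and N7 is its one neighbour that is not a hydrogen. C6 has two hydrogens and links N7 to the aldehyde carbon C5. C5 has one hydrogen and a double bond to oxygen.

Worth writing out the chain of reacting atoms: N9, N7, C6, C5, joined by three bonds, with N9 and C5 as its two ends and no bond between them in the reactant. One molecule gives two here. Two bonds of the chain break: N7-N9 and C6-C5. The bond in the middle, C6-N7, rises to a double bond. N9-C5 forms, joining the two ends of the chain. At the saddle point the reacting atoms form a ring of four atoms. Every hydrogen stays on the atom that carries it in the reactant, and the methyl group and the oxygen keep their bonds as drawn.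

New in `[CH2:6]=[N:7]C`, an imine, is the double bond between N7 and the methylene carbon C6, and N7 now bears just the methyl group besides. New in `[NH2:9][CH:5]=O`, formamide, is the amino group on C5, which keeps its hydrogen and its oxygen.

Barriers from the minimum at the reactant end of the path, in electronic energy, in the gas phase, on geometries optimised at B3LYP-D3(BJ)/def2-SVP. -0.3 kcal/mol: by so much this step's barrier moves from B3LYP/def2-SVP, 57.4 kcal/mol, to B3LYP-D3(BJ)/def2-SVP, 57.1 kcal/mol. Eight of ten of the 48 steps of its class computed alike show a move between -1.4 kcal/mol and 0.0 kcal/mol, with a median of -0.7 kcal/mol: this step lies inside that span. In eight of ten or more of these steps the class's median, added to the barrier at B3LYP/def2-SVP, gave the barrier at B3LYP-D3(BJ)/def2-SVP to within 0.7 kcal/mol: on a next step of the class computed alike allow for that much. On this step itself 57.4 kcal/mol with the median added gives 56.7 kcal/mol, 0.4 kcal/mol from the 57.1 kcal/mol at B3LYP-D3(BJ)/def2-SVP: within that allowance; with nothing added the two barriers lie 0.3 kcal/mol apart; this step is one of the 48 steps counted.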